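The forecaster could see the structures of the two molecules, the bonds that change, the level and the medium, and it could see no number of the calculation. Orbital energies, bond orders, lengths and energies all lay beyond its view. The reaction in question is `COC(=O)C[N+:2](=[CH2:5])[O-:1].C/[CH:6]=[CH:7]\C(F)(F)F>>COC(=O)C[N:2]1[CH2:5][C@@H:7](C(F)(F)F)[C@@H:6](C)[O:1]1`. As drawn, from left to right, this step is a 1,3-dipolar cycloaddition of a nitrone to an alkene. Partner A is `[CH2:5]=[N+:2]([O-:1])CC(=O)OC`, which bears O1, N2 and C5, and partner B is `C/[CH:6]=[CH:7]\C(F)(F)F`, which bears C6 and C7.

The structures themselves can be read without any computation. In partner A, N2 carries O1, the methylene end C5 and a side chain that ends in an ester group. In partner B, C6 bears a methyl group and C7 a trifluoromethyl group, and the two substituents stand cis across the double bond. The drawn product joins C5 to C7 and O1 to C6, so two bonds form. This closes a ring of five atoms: N2, C5, C7, C6 and O1. Along the way C5-N2 drops to a single bond, and C7-C6 drops to a single bond as well.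

The forecaster mistook C5 for the nucleophilic end of partner A, though in a nitrone that end is the oxygen. The forecaster reasoned that the trifluoromethyl group would pull electron density from C7, and it reasoned that C7 would be the electrophilic site, which is probably mistaken, as such a group usually makes the far carbon, here C6, the electrophilic one. The forecaster judged that the methyl group would make C6 less eager to accept the oxygen. The forecaster concluded that C5-C7 would be noticeably shorter than O1-C6 at the transition state. For the barrier, the forecaster reasoned that an internal, cis-disubstituted alkene would raise the cost at both forming bonds. It reasoned that the weak donation of the methyl group would work against the pull of the trifluoromethyl group. The forecaster judged the ester group to be too remote for more than a minor effect. The forecaster inferred a value for the barrier from these points. Turning two pi bonds into two sigma bonds should be strongly exothermic, and the transition state should then resemble the reactants. The forecaster reasoned that both forming bonds would be long compared with the final single bonds. The forecaster concluded that the transition state would be early.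

The calculation can now take these questions one at a time, beginning with the geometry. The path runs in one stage. The optimised saddle point has a C5-C7 distance of 2.23 Å at the transition state. The forecast of 2.15 Å for C5-C7 proved 0.08 Å too short, which counts as a hit. For the carbon-oxygen contact, that structure has an O1-C6 distance of 2.10 Å. The forecast of 2.38 Å for O1-C6 proved 0.28 Å too long. The guess that C5-C7 would be noticeably shorter than O1-C6 did not hold: O1-C6 is the shorter contact. The closed ring has a C5-C7 distance of 1.55 Å at the product end of the path and an O1-C6 distance of 1.44 Å.

Distances alone leave open how much bonding has developed at the saddle point. For what comes next, by bond order is meant the Wiberg bond order in the IAO basis, by charge the IAO charge, at B3LYP-D3(BJ)/def2-SVP. The two new contacts appear there as C5-C7 with a bond order of 0.36 at the transition state and O1-C6 with a bond order of 0.34. The bonds already present in the partners stand there with C5-N2 with a bond order of 1.39, C7-C6 with a bond order of 1.49 and N2-O1 with a bond order of 1.21. How far have the forming bonds come on their way to the product? C5-C7 has made 36% of its change in bond order, and O1-C6 has made 35% of its change in bond order. At the transition state, C5-C7 and O1-C6 are about equally far along. The blind forecast that the transition state would be early holds: the saddle point is early.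

The frontier orbitals of the two partners are a further part of the account. Partner A has the HOMO of partner A at -6.3 eV at B3LYP-D3(BJ)/def2-SVP and the LUMO of partner A at -0.9 eV at B3LYP-D3(BJ)/def2-SVP. Partner B has the HOMO of partner B at -7.8 eV at B3LYP-D3(BJ)/def2-SVP and the LUMO of partner B at -0.7 eV at B3LYP-D3(BJ)/def2-SVP. The gap from the HOMO of partner B to the LUMO of partner A at B3LYP-D3(BJ)/def2-SVP, 6.9 eV, is larger than the gap from the HOMO of partner A to the LUMO of partner B at B3LYP-D3(BJ)/def2-SVP, 5.6 eV.

The energies remain. The setting, unless another is named: electronic energy, ωB97M-V/def2-TZVP//B3LYP-D3(BJ)/def2-SVP, the gas phase, with a barrier measured from the separated molecules. The step as a whole carries a reaction energy that comes to -40.1 kcal/mol in electronic energy between the separate, relaxed molecules of the two sides at ωB97M-V/def2-TZVP//B3LYP-D3(BJ)/def2-SVP in the gas phase. The height of the climb is the last question. On the geometries optimised at B3LYP-D3(BJ)/def2-SVP, the saddle point's and those of the minima on both sides, the barrier in electronic energy above the separated molecules in the gas phase comes to 5.7 kcal/mol at M06-2X/6-311+G(d,p), 7.3 kcal/mol at ωB97X-D/6-311+G(d,p), 3.6 kcal/mol at ωB97X-D/def2-SVP and 7.2 kcal/mol at ωB97M-V/def2-TZVP. The blind forecast of 18.5 kcal/mol for the barrier in electronic energy above the separated molecules at ωB97M-V/def2-TZVP//B3LYP-D3(BJ)/def2-SVP in the gas phase proved 11.3 kcal/mol too high.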